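The forecaster thought first of a four-membered ring of reacting atoms, and it reasoned that such a ring would overlap poorly. The barrier was therefore expected to be high.

The structures themselves are quickly read. The reactant `C[C@@H:8]([O:2]O)[C@H:5](N)[C:9](=O)O` carries a hydroperoxy group on C8 through O2, and on the neighbouring carbon C5 an amino group and the carboxyl carbon C9. The products are `C/[CH:8]=[CH:5]\N` and `O=[C:9](O)[O:2]O`. Between these pictures C9-O2 forms, C5-C9 breaks and C8-O2 breaks, while C8-C5 rises to a double bond.

The forecaster reasoned that several groups should bring the barrier below that of an unassisted shift of this kind. The nitrogen lone pair was expected to stabilise the double bond developing at C5. The forecaster pictured C9 as electrophilic and O2 as nucleophilic, so that the new bond would have the character of an addition. It reasoned that the neighbouring oxygen-oxygen bond would weaken C8-O2 and make its breaking cheaper. The methyl group on C8 was expected to help the emerging alkene a little. The forecaster argued that these aids could not make the barrier low, since two sigma bonds would be given up for one sigma bond and one pi bond. On the geometry, the forecaster expected C5-C9 to be stretched substantially, and it expected C8-O2 to be somewhat less elongated. The forecaster judged that both breaking bonds would be about equally gone with the new bond partly made, and it guessed a central transition state.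

The energies are electronic energies at B3LYP-D3/TZVP in the gas phase, each side as the set optimised it, each molecule on its own: the energies and the saddle point come from the RGD1 data set, which assigned the saddle point to this reaction with a trained classifier and reports no path followed from it at a DFT level. Ours are the bond orders (Wiberg, IAO basis) and the IAO charges, at B3LYP-D3(BJ)/def2-SVP on the set's geometries.

The geometry of the four-membered ring comes before the energies. The optimised saddle point has C5-C9 at 1.76 Å at the transition state. For this carbon-carbon distance, the forecast of 2.10 Å for C5-C9 came out 0.34 Å too long. The other breaking bond appears in the same structure, with C8-O2 at 2.22 Å. The forecast of 1.90 Å for C8-O2 came out 0.32 Å too short. The forming bond completes the set, with C9-O2 at 1.60 Å.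

The bond orders describe the same structure in another measure: the bond order of C5-C9 at the transition state, 0.59, is larger than that of C8-O2, 0.20. The calculation also assigns a bond order of 0.64 for C9-O2 at the transition state and a bond order of 1.23 for C8-C5. Expressed as shares of the change between reactant and products, C8-O2 has made 79% of its change in bond order, and C5-C9 has made 36% of its change in bond order. Contrary to the guess that both breaking bonds would be about equally gone, C8-O2 is further gone than C5-C9. For the new bond, C9-O2 has made 61% of its change in bond order. Over the whole set, the three forming and breaking bonds have made 59% of their change in bond order on average. On where that places the saddle point, the blind forecast that the transition state would be central holds: the saddle point is central.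

The energies remain. In the calculation the two sides of the reaction are separated by a reaction energy that comes to 14.5 kcal/mol. For the way back there is a 43.6 kcal/mol reverse barrier above the separate products. In the forward direction the computed result is a 58.2 kcal/mol barrier above the reactant. As to this height, the blind forecast of 42.0 kcal/mol for the barrier came out 16.2 kcal/mol too low.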